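The task is to follow the step `COC(OC)[C:2](=[O:9])[CH2:1][B:3]1OCCCO1>>COC(OC)[C:2]([O:9][B:3]1OCCCO1)=[CH2:1]` from its reactant end to its product end, and to say where its transition state lies and how high its barrier stands.

On the left, C1 is a methylene carbon with two hydrogens, and it carries B3. C1 is also joined to C2, the carbonyl carbon, whose double bond goes to O9. The remaining substituent on C2 is a carbon that bears one hydrogen and two methoxy groups. Besides C1, B3 bears two ring oxygens, and a chain of three methylene groups links these two oxygens. The ring drawn in this way has six members. On the right, O9 stands between C2 and B3, and C1 is a terminal methylene group doubly bonded to C2. Reading the two sides against each other, B3-O9 forms and B3-C1 breaks. C1-C2 rises to a double bond and C2-O9 drops to a single bond. The ring on boron and the carbon with the two methoxy groups are drawn alike on both sides.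

The step drawn here, read from left to right, is a 1,3-shift of boron from carbon to oxygen in an alpha-boryl ketone.

The path has a single stage.

The drawing leaves open where the transition state lies and how high the barrier is. Answering that takes numbers from the calculation. What follows is electronic energy at B3LYP-D3(BJ)/def2-SVP in the gas phase, with each barrier counted from the minimum at the reactant end of the path, wherever nothing else is named. The bond orders are of Wiberg's kind, in the IAO basis and the charges are IAO charges.

The atoms to look at along the path are B3, O9 and C1, and at 1% of the stretch of the path in which the bonds change, the electronic energy at B3LYP-D3(BJ)/def2-SVP in the gas phase is 9.2 kcal/mol above the minimum at the reactant end of the path, with B3-O9 at 2.30 Å (bond order 0.09), B3-C1 at 1.59 Å (0.90).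

What do B3-O9 and B3-C1 look like at the middle of the stretch? At 50% of that stretch the energy is 29.9 kcal/mol, with B3-O9 at 1.62 Å (bond order 0.59), B3-C1 at 1.83 Å (0.57).

At 50% of that stretch the path is not yet at its end: the energy there lies 45.4 kcal/mol above the minimum at the product end of the path. For the step as drawn, the calculation gives a -15.5 kcal/mol reaction energy at B3LYP-D3(BJ)/def2-SVP in the gas phase, in electronic energy, between the minima at the two ends of the path.

Where does the transition state lie? The transition state comes at 54% of the stretch of the path in which the bonds change.

How much of the change in bond order has been made there? The two forming and breaking bonds have made 54% of their change in bond order at the transition state, on average: by that measure (under 40% early, over 60% late) it is central; where it lies on the way, in per cent of the stretch, is another measure.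

How high is the barrier? The climb to that saddle point comes out as a 30.1 kcal/mol barrier at B3LYP-D3(BJ)/def2-SVP in the gas phase, in electronic energy, above the minimum at the reactant end of the path, beside a 28.0 kcal/mol barrier at ωB97M-V/def2-TZVP//B3LYP-D3(BJ)/def2-SVP in the gas phase, in electronic energy, above the minimum at the reactant end of the path.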